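`[H]/N=[C:3](\[N:2]=[N:6]\C)[O:1]C`

I begin with the bonds. O1-N6 forms. C3-O1 breaks. That is the core of it: the methoxy oxygen O1 leaves carbon C3 and ends up on nitrogen N6.

Let me read the reactant, `[H]/N=[C:3](\[N:2]=[N:6]\C)[O:1]C`. C3 carries an imine nitrogen with its hydrogen, the methoxy oxygen O1, and N2. N2 is drawn with a double bond to N6. N6 carries a methyl group. I commit to that picture.

Now the product, `C[N:6]([N:2]=[C:3]=N)[O:1]C`. N6 holds three partners: its methyl group, O1 with its own methyl group, and N2. N2-N6 drops to a single bond. C3-N2 rises to a double bond. C3 keeps its double bond to the outer nitrogen, so it now sits between two double bonds.

How does O1 get from C3 to N6? I trace the atoms: O1, C3, N2, N6. At the saddle point the reacting atoms form a ring of four atoms. I accept that and move on.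

The saddle point and the minima on both sides were optimised at B3LYP-D3(BJ)/def2-SVP. The other levels are single points on those geometries.

What is open? How high is the barrier? How much does the number move when the level changes? Where does the product end lie against the reactant end?

I need an energy convention now: what follows is electronic energy at B3LYP-D3(BJ)/def2-SVP in the gas phase wherever nothing else is named, with each barrier counted from the minimum at the reactant end of the path.

I take the geometry's own level to start with. The calculation gives a barrier of 74.6 kcal/mol in electronic energy above the minimum at the reactant end of the path at B3LYP-D3(BJ)/def2-SVP in the gas phase. For the two ends it gives a reaction energy of 36.3 kcal/mol in electronic energy between the minima at the two ends of the path at B3LYP-D3(BJ)/def2-SVP in the gas phase.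

Next, the same functional and basis set, minus the dispersion term. The calculation gives a barrier of 75.4 kcal/mol in electronic energy above the minimum at the reactant end of the path at B3LYP/def2-SVP//B3LYP-D3(BJ)/def2-SVP in the gas phase. The calculation finds that at B3LYP-D3(BJ)/def2-SVP, in electronic energy, the D3(BJ) dispersion term moves the barrier, counted from the minimum at the reactant end of the path, by 0.9 kcal/mol, which counts as about the same. The ends of the path come with a reaction energy of 36.6 kcal/mol in electronic energy between the minima at the two ends of the path at B3LYP/def2-SVP//B3LYP-D3(BJ)/def2-SVP in the gas phase.

Then the other functional with the other basis set. Here the calculation gives a barrier of 80.8 kcal/mol in electronic energy above the minimum at the reactant end of the path at M06-2X/def2-TZVP//B3LYP-D3(BJ)/def2-SVP in the gas phase. For the ends it gives a reaction energy of 39.1 kcal/mol in electronic energy between the minima at the two ends of the path at M06-2X/def2-TZVP//B3LYP-D3(BJ)/def2-SVP in the gas phase. What is the shift against the geometry's own level? The calculation finds that going from B3LYP-D3(BJ)/def2-SVP to M06-2X/def2-TZVP//B3LYP-D3(BJ)/def2-SVP, in electronic energy in the gas phase, raises the barrier, counted from the minimum at the reactant end of the path, by 6.3 kcal/mol.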